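`[CH2:4]=[CH:1][CH:8]=[CH2:2].c1cc(C[CH:9]=[O:3])ccn1`

One hydrogen on C4 of the diene is replaced by bromine: `C=CC=C` becomes `C=C/C=C/Br`, while the partner `O=CCc1ccncc1` stays as it is. Everything else in the two reactions is identical.

What happens to these molecules is drawn for the hydrogen member as `[CH2:4]=[CH:1][CH:8]=[CH2:2].c1cc(C[CH:9]=[O:3])ccn1>>c1cc(C[C@@H:9]2[CH2:4][CH:1]=[CH:8][CH2:2][O:3]2)ccn1` and for the bromo member as `Br/[CH:4]=[CH:1]/[CH:8]=[CH2:2].c1cc(C[CH:9]=[O:3])ccn1>>Br[C@H:4]1[CH:1]=[CH:8][CH2:2][O:3][C@H:9]1Cc1ccncc1`. C4-C9 forms, joining the end of the diene to the aldehyde carbon, and C2-O3 forms at the other end. C9-O3, C1-C4 and C2-C8 drop to single bonds, and C1-C8 rises to a double bond. The drawn product holds a ring of six atoms. The new group therefore sits directly on an atom that gains a bond.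

Three things are open. What does the bromine do to the barrier? How are the two new bonds made in each member? Where does each reaction end?

Take the barrier. The setting, unless another is named: electronic energy, ωB97M-V/def2-TZVP//B3LYP-D3(BJ)/def2-SVP, the gas phase, with a barrier measured from the separated molecules. The calculation finds a barrier of 23.7 kcal/mol in electronic energy above the separated molecules at ωB97M-V/def2-TZVP//B3LYP-D3(BJ)/def2-SVP in the gas phase for the hydrogen member. Beside it stands a barrier of 22.7 kcal/mol in electronic energy above the separated molecules at ωB97M-V/def2-TZVP//B3LYP-D3(BJ)/def2-SVP in the gas phase for the bromo member. Side by side, the barrier in electronic energy above the separated molecules at ωB97M-V/def2-TZVP//B3LYP-D3(BJ)/def2-SVP in the gas phase of the bromo member lies 1.1 kcal/mol below that of the hydrogen member.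

Now the transition states. In each member the reacting atoms form a ring of six atoms, endo. Bond orders are Wiberg bond orders in the IAO basis and charges are IAO charges, at B3LYP-D3(BJ)/def2-SVP. How far have the two new bonds come, C4-C9 at the changed carbon and C2-O3 at the far end? The two members are about the same in the mean share of their change in bond order that the two forming bonds have made, the charge on C2 and the charge on C9, all at the transition state. As for the position along the path, the transition state is central in both members.

How evenly do the bonds change? The synchronicity at the transition state of the hydrogen member, 0.83, is smaller than that at the transition state of the bromo member, 0.91.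

What charge sits on the carbon that carries the change? The charge on C4 at the transition state of the bromo member, -0.22 e, is more positive than that at the transition state of the hydrogen member, -0.29 e.

And on the oxygen, at the other new bond? O3 shows a charge of -0.46 e on O3 at the transition state of the hydrogen member, beside a charge of -0.44 e on O3 at the transition state of the bromo member.

Where does the step end? The reaction energy in electronic energy between the separate, relaxed molecules of the two sides at ωB97M-V/def2-TZVP//B3LYP-D3(BJ)/def2-SVP in the gas phase for the bromo member, -30.9 kcal/mol, is lower than that for the hydrogen member, -29.3 kcal/mol.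

How does the pair look with the method that produced the geometries? The barrier in electronic energy above the separated molecules at B3LYP-D3(BJ)/def2-SVP in the gas phase for the bromo member, 16.0 kcal/mol, is lower than that for the hydrogen member, 17.4 kcal/mol.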